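Which groups sit on the reacting atoms of `C[N-:8][N+:3]#[C:6]c1ccc(F)cc1.CCO[C:5]#[CH:2]>>CCO[c:5]1[n:8](C)[n:3][c:6](-c2ccc(F)cc2)[cH:2]1`?

The step drawn here, read from left to right, is a 1,3-dipolar cycloaddition of a nitrile imine to an alkyne.

What does the nitrile imine carry? In `C[N-:8][N+:3]#[C:6]c1ccc(F)cc1` the two reacting ends are C6 and N8. C6 bears a para-fluorophenyl group. N8 bears a methyl group and the negative formal charge. The positive formal charge stands on N3, the nitrogen between the two ends.

What does the alkyne carry? The partner `[CH:2]#[C:5]OCC` is ethoxyacetylene. Its carbon C5 bears the ethoxy group, attached through oxygen, and its carbon C2 bears a hydrogen.

Which bonds are new on the product side? Two bonds form, C6-C2 and N8-C5. The first joins the aryl-bearing carbon to the hydrogen-bearing carbon of the alkyne. The second joins the methyl-bearing nitrogen to the ethoxy-bearing carbon.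

Which bonds are gone? No bond breaks as drawn. C6-N3 and C2-C5 are each drawn as triple bonds on the reactant side, and each is a bond of the new ring on the product side.

What stands on the product side? The one molecule there, `CCO[c:5]1[cH:2][c:6](-c2ccc(F)cc2)[n:3][n:8]1C`, is a pyrazole, a ring of five atoms with two neighbouring nitrogens, and it bears no formal charge. Every atom of the two reactants stands in it. Three ring atoms, N8, N3 and C6, come from the nitrile imine, and two, C5 and C2, come from the alkyne.

Both reaction energies are differences between the separate, relaxed molecules of the two sides, product side less reactant side; the geometries, the harmonic frequencies and the energies all come from one level, B3LYP-D3(BJ)/def2-SVP in the gas phase; throughout this class two molecules become one; each species counts as an ideal gas at 1 atm, 298.15 K.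

This step's reaction energy: -120.4 kcal/mol in electronic energy, -100.4 kcal/mol in free energy; the correction is +20.0 kcal/mol.

By itself the entropy term is +15.6 kcal/mol: of two molecules' translation and rotation only one molecule's is left in the product; the remaining +4.4 kcal/mol of the correction comes from zero-point energy and thermal enthalpy.

Whatever the class, over 22,021 computed steps in which two molecules become one, the largest with 28 non-hydrogen atoms, +18.1 kcal/mol is the median correction, and from +16.1 kcal/mol to +19.7 kcal/mol lie four in five; a step of an unknown class can go by this: add 18.1 kcal/mol to its electronic reaction energy, give or take 2.0 kcal/mol. That count is mostly of cycloadditions, though, and a whole class of any kind can lie outside its margin, often at about 15 kcal/mol.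

Set apart as this class, 384 counted steps show a median correction of +20.0 kcal/mol, with +18.5 kcal/mol to +21.5 kcal/mol for four in five; this step's own correction lies inside that range.

The reaction energy in free energy of a further step of this class is estimated by its electronic reaction energy plus 20.0 kcal/mol, the margin being 1.5 kcal/mol, as far as that range reaches from the median; the two margins come from how far the corrections scatter; the error of the level itself is in neither.

For this step the count of molecules alone leads to -102.3 kcal/mol, the calculation to -100.4 kcal/mol: a gap of 1.9 kcal/mol, inside the count's margin of 2.0 kcal/mol.

The class's rule on this step: -120.4 kcal/mol plus 20.0 kcal/mol gives -100.4 kcal/mol, which is the computed value to the tenth; on this step the class's rule is the closer of the two.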